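`CC(=O)N(C)[C@H]1C[C@@:7]2(C)[N:3]=[N:1][C@@H:2]1[N:4]=[N:8]2>>CC(=O)N(C)[C@H]1C[C:7](C)=[N:3][N:1]=[CH:2]1.[N:4]#[N:8]`

`C[C@@:7]12CC[C@@H:2]([N:1]=[N:3]1)[N:4]=[N:8]2>>C[C:7]1=[N:3][N:1]=[CH:2]CC1.[N:4]#[N:8]`

The pair shown is made of two reactions of a single class: each time, from left to right as drawn, a retro-Diels-Alder loss of dinitrogen from the bridged adduct of an azine and an alkene or allene.

Both left-hand sides are built on one bicyclic skeleton. Its bridgehead atoms are C2 and C7, the latter carrying a methyl group, and three bridges of two atoms each link them: the doubly bonded pair N1 and N3, the doubly bonded pair N4 and N8, and a two-carbon chain. Both right-hand sides hold two molecules, dinitrogen and a six-membered ring. Dinitrogen is made of N4 and N8, and the ring runs through C7, N3, N1, C2 and the two chain carbons. For both reactions the bonds change alike: C7-N8 and C2-N4 break, N4-N8 rises to a triple bond, C7-N3 and C2-N1 each rise to a double bond, and N1-N3 drops to a single bond.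

The one group that is changed stands on the chain carbon bonded to C2. In the acetyl(methyl)amino member that carbon bears the acetyl(methyl)amino group through its nitrogen, and in the hydrogen member a hydrogen stands in its place. On each side of either reaction this position lies next to C2, and a methylene carbon separates it from C7.

The structures of reactants and products were optimised once, at B3LYP-D3(BJ)/def2-SVP, and both levels use them; two reaction energies within 1.0 kcal/mol of each other are too close to call; otherwise the more negative one is named as the lower; right-hand side less left-hand side, taken between the separate, relaxed molecules of the two sides: that is either member's reaction energy; neither the kind of energy nor the medium changes: each number is an electronic reaction energy in the gas phase.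

Taken at B3LYP-D3(BJ)/def2-SVP, the reaction energy is -32.9 kcal/mol in the acetyl(methyl)amino member's case and -32.3 kcal/mol in the hydrogen member's: a difference of 0.6 kcal/mol, too close to call.

At B3LYP-D3(BJ)/def2-TZVP, -38.4 kcal/mol is computed as the reaction energy of the acetyl(methyl)amino member, -37.3 kcal/mol as that of the hydrogen member, so that the acetyl(methyl)amino member lies 1.1 kcal/mol lower.

Subtracting the acetyl(methyl)amino member's reaction energy from the hydrogen member's gives the energy of a formal exchange: the hydrogen member's reaction forwards, the acetyl(methyl)amino member's backwards.

Between B3LYP-D3(BJ)/def2-SVP and B3LYP-D3(BJ)/def2-TZVP the shifts in reaction energy are -5.5 kcal/mol for the acetyl(methyl)amino member, -5.0 kcal/mol for the hydrogen member; the difference was +0.6 kcal/mol and becomes +1.1 kcal/mol: a change of 0.5 kcal/mol.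

Within the class (416 counted pairs from 385 reactions), by size, reaction energies shift by 5.7 kcal/mol in the median and differences change by 0.2 kcal/mol; eight in ten differences change by no more than 0.5 kcal/mol; of 191 pairs with a lower member at B3LYP-D3(BJ)/def2-SVP, that member is still the lower at B3LYP-D3(BJ)/def2-TZVP in 182, the other one in none, and the call is too close in 9; the pairs counted for the class include this pair.

Given a further pair from this class, the difference at B3LYP-D3(BJ)/def2-SVP serves as the estimate at B3LYP-D3(BJ)/def2-TZVP, to within 0.5 kcal/mol eight times out of ten; the ranking is kept in 182 of 191 ranked pairs; one reaction energy alone shifts by 5.7 kcal/mol in the median, at least double the 0.2 kcal/mol of a difference; what is measured is the change of level, not the error of either level.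

Held against that rule, this pair's difference changes by 0.5 kcal/mol, within the rule's 0.5 kcal/mol; and a ranking is possible at B3LYP-D3(BJ)/def2-TZVP (the acetyl(methyl)amino member lower) but not at B3LYP-D3(BJ)/def2-SVP.

How often such an estimate holds was counted on some computed cases of the class; for further cases it may hold less often.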